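Look at the bonds in `CCOC(=O)[C:3]1=[C:1](C(=O)OC)[CH2:2][S:9](=O)(=O)[CH2:6]1>>CCOC(=O)[C:3]([C:1](C(=O)OC)=[CH2:2])=[CH2:6].O=[S:9]=O`: C2-S9 and C6-S9 break, both of them on S9. C2-C1 rises to a double bond, C3-C6 rises to a double bond, and C1-C3 drops to a single bond. The five-membered ring holds C1, C2, S9, C6 and C3, with the methyl ester group on C1 and the ethyl ester group on C3, and S9 carries two oxygens. The four ring carbons stay linked in the sequence C2, C1, C3, C6, and the sulfur leaves with its two oxygens. The step drawn here, read from left to right, is a cheletropic loss of sulfur dioxide from a 3-sulfolene to a diene.

As a synthetic chemist I read a barrier with its level written beside it. How high is the barrier for this step? How far does that number differ from one level to another? One set of geometries serves throughout: the saddle point and the minima on both sides were optimised at B3LYP-D3(BJ)/def2-SVP, and every other level here is a single point on those geometries. Barriers are counted from the reactant at its lowest located minimum; unless something else is named they are given in electronic energy, in the gas phase, at B3LYP-D3(BJ)/def2-SVP.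

The shifts come before the barriers. To begin, the basis set changes and the functional stays. In electronic energy in the gas phase, the change from B3LYP-D3(BJ)/def2-SVP to B3LYP-D3(BJ)/def2-TZVP//B3LYP-D3(BJ)/def2-SVP raises the barrier, counted from the reactant at its lowest located minimum, by 5.7 kcal/mol. Next the basis set stays and the functional changes. In electronic energy in the gas phase, the change from B3LYP-D3(BJ)/def2-SVP to PBE0-D3(BJ)/def2-SVP//B3LYP-D3(BJ)/def2-SVP raises the barrier, counted from the reactant at its lowest located minimum, by 7.8 kcal/mol. A third functional comes in on that same basis set. In electronic energy in the gas phase, the change from B3LYP-D3(BJ)/def2-SVP to ωB97X-D/def2-SVP//B3LYP-D3(BJ)/def2-SVP raises the barrier, counted from the reactant at its lowest located minimum, by 9.2 kcal/mol. That third functional then goes to another basis set. In electronic energy in the gas phase, the change from B3LYP-D3(BJ)/def2-SVP to ωB97X-D/6-311+G(d,p)//B3LYP-D3(BJ)/def2-SVP raises the barrier, counted from the reactant at its lowest located minimum, by 10.5 kcal/mol.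

Now the barriers themselves, in the same sequence. The geometry's own level assigns the step a 21.2 kcal/mol barrier in electronic energy above the reactant at its lowest located minimum at B3LYP-D3(BJ)/def2-SVP in the gas phase. With the new basis set the calculation has a 26.9 kcal/mol barrier in electronic energy above the reactant at its lowest located minimum at B3LYP-D3(BJ)/def2-TZVP//B3LYP-D3(BJ)/def2-SVP in the gas phase. Then comes a 29.0 kcal/mol barrier in electronic energy above the reactant at its lowest located minimum at PBE0-D3(BJ)/def2-SVP//B3LYP-D3(BJ)/def2-SVP in the gas phase. Next to it stands a 30.4 kcal/mol barrier in electronic energy above the reactant at its lowest located minimum at ωB97X-D/def2-SVP//B3LYP-D3(BJ)/def2-SVP in the gas phase. The sequence closes on a 31.7 kcal/mol barrier in electronic energy above the reactant at its lowest located minimum at ωB97X-D/6-311+G(d,p)//B3LYP-D3(BJ)/def2-SVP in the gas phase.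

Where do `C=C(C(=C)C(=O)OCC)C(=O)OC` and `O=S=O` stand against `CCOC(=O)C1=C(C(=O)OC)CS(=O)(=O)C1`? The geometry's own level assigns the step a reaction energy in electronic energy between the separate, relaxed molecules of the two sides at B3LYP-D3(BJ)/def2-SVP in the gas phase that comes to 5.6 kcal/mol. With the new basis set the step has a reaction energy in electronic energy between the separate, relaxed molecules of the two sides at B3LYP-D3(BJ)/def2-TZVP//B3LYP-D3(BJ)/def2-SVP in the gas phase that comes to 12.1 kcal/mol. Then comes a reaction energy in electronic energy between the separate, relaxed molecules of the two sides at PBE0-D3(BJ)/def2-SVP//B3LYP-D3(BJ)/def2-SVP in the gas phase that comes to 17.1 kcal/mol. Next to it stands a reaction energy in electronic energy between the separate, relaxed molecules of the two sides at ωB97X-D/def2-SVP//B3LYP-D3(BJ)/def2-SVP in the gas phase that comes to 9.1 kcal/mol. The sequence closes on a reaction energy in electronic energy between the separate, relaxed molecules of the two sides at ωB97X-D/6-311+G(d,p)//B3LYP-D3(BJ)/def2-SVP in the gas phase that comes to 10.1 kcal/mol.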